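In `CC(=O)OC[C:6]1=[CH:2][C@@H:1]([B:9]2OCCO2)[CH:4]=[CH:5]1>>CC(=O)OC[C:6]1=[CH:5][C@H:4]([B:9]2OCCO2)[CH:1]=[CH:2]1`, the boron atom B9 sits on C1, a ring carbon that also bears one hydrogen, and C4, the ring neighbour of C1, bears one hydrogen alone. The step drawn here, read from left to right, is a [1,5]-sigmatropic shift of a boryl group around a cyclopentadiene ring. The two sides of this step are mirror images of one molecule, which a drawing without stereo marks does not show: the step is degenerate. The ring is a cyclopentadiene of five carbons, running C1, C2, C6, C5, C4 and back to C1, with C6-C2 and C4-C5 as its drawn double bonds and C1 as its one saturated carbon. C6 carries an acetoxymethyl group, a methylene joined through oxygen to an acetyl group, and C2 links C6 to C1. C2 and C5 each bear one hydrogen. The boron atom bears two oxygens as well as its ring carbon; these oxygens are joined by two methylene groups, and boron, oxygens and methylenes make up a five-membered dioxaborolane ring. B9-C1 breaks and B9-C4 forms. C6-C2 drops to a single bond, as does C4-C5, while C1-C2 rises to a double bond and C5-C6 rises to a double bond. In the product C4 is the saturated carbon of the ring, bearing B9 and one hydrogen, and C1 is a doubly bonded carbon with one hydrogen. On geometries from B3LYP-D3(BJ)/def2-SVP throughout: electronic energies in the gas phase, with barriers from the reactant at its lowest located minimum. The barrier of this step: 13.0 kcal/mol at B3LYP-D3(BJ)/def2-SVP; 13.6 kcal/mol at B3LYP-D3(BJ)/def2-TZVP; the move, +0.6 kcal/mol. In its class the 92 steps computed alike have a median move of +0.8 kcal/mol; between +0.3 kcal/mol and +1.5 kcal/mol fall eight of ten moves: this step lies inside that span. The barrier at B3LYP-D3(BJ)/def2-TZVP of a next step computed alike is estimated by its barrier at B3LYP-D3(BJ)/def2-SVP with the class's median added, give or take 0.7 kcal/mol: eight of ten or more of the counted steps lay inside. This step's own barriers, 13.0 kcal/mol at B3LYP-D3(BJ)/def2-SVP and 13.6 kcal/mol at B3LYP-D3(BJ)/def2-TZVP, differ by 0.6 kcal/mol; the class's median added gives a sum of 13.8 kcal/mol, 0.2 kcal/mol away: within the allowance. None of the 92 steps counted is this step.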